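In `Cl[C:4]([CH:5]=[CH2:8])=[CH2:2]` a chlorine sits on the inner carbon C4, while the two ends of the four-carbon chain, C2 and C8, carry only hydrogens. In `O=C1NC(=O)[CH:1]=[CH:6]1` the carbons C1 and C6 are joined by a double bond, and each of them is attached to a carbonyl group of a five-membered imide ring. The new bonds C2-C1 and C8-C6 close a six-membered carbocycle in `O=C1NC(=O)[C@@H:1]2[CH2:2][C:4](Cl)=[CH:5][CH2:8][C@H:6]12`. In the same step C5-C4 rises to a double bond, while C2-C4, C5-C8 and C1-C6 drop to single bonds. The reacting atoms form a ring of six atoms at the endo transition state.

The forecaster reasoned that the two carbonyl groups would pull electron density from the imide double bond. It reasoned that the chlorine should neither activate nor deactivate its partner strongly. The hydrogen-bearing chain ends were expected to meet little hindrance where the bonds form, and the barrier was expected to lie below that of unactivated partners. For the reaction energy the forecaster argued that two pi bonds would be traded for two sigma bonds, so that the step should release a good deal of energy.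

A convention comes before any energy: what follows is electronic energy at ωB97M-V/def2-TZVP on geometries from B3LYP-D3(BJ)/def2-SVP in the gas phase wherever nothing else is named, with each barrier counted from the separated molecules. For the saddle point the calculation gives a 13.1 kcal/mol barrier in electronic energy above the separated molecules at ωB97M-V/def2-TZVP//B3LYP-D3(BJ)/def2-SVP in the gas phase. The blind forecast of 14.0 kcal/mol for the barrier in electronic energy above the separated molecules at ωB97M-V/def2-TZVP//B3LYP-D3(BJ)/def2-SVP in the gas phase was 0.9 kcal/mol too high, which counts as a hit. The product side lies at a -50.5 kcal/mol reaction energy in electronic energy between the separate, relaxed molecules of the two sides at ωB97M-V/def2-TZVP//B3LYP-D3(BJ)/def2-SVP in the gas phase. On the energy of reaction, the blind forecast of -40.0 kcal/mol for the reaction energy in electronic energy between the separate, relaxed molecules of the two sides at ωB97M-V/def2-TZVP//B3LYP-D3(BJ)/def2-SVP in the gas phase was 10.5 kcal/mol too high.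

The same saddle point can also be counted from another starting point. The two molecules form a complex, and from there the climb comes out as a 15.7 kcal/mol barrier in electronic energy above the complex of the two partners at ωB97M-V/def2-TZVP//B3LYP-D3(BJ)/def2-SVP in the gas phase. At the level of the geometries themselves, counted from the complex of the two partners the barrier in electronic energy at B3LYP-D3(BJ)/def2-SVP in the gas phase is 4.6 kcal/mol higher than counted from the separated molecules. The depth of the complex is no sharp number here: in a double-zeta basis close partners borrow each other's basis functions, and that lowers both the complex and the transition state by a few kcal/mol against the separated molecules.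

The last variable is the level applied to the fixed geometries: the barrier in electronic energy above the separated molecules in the gas phase, always with the saddle point and the minima on both sides as optimised at B3LYP-D3(BJ)/def2-SVP, comes to 6.3 kcal/mol at B3LYP-D3(BJ)/def2-SVP, 12.3 kcal/mol at M06-2X/def2-TZVP, 12.6 kcal/mol at ωB97X-D/6-311+G(d,p) and 13.1 kcal/mol at ωB97M-V/def2-TZVP. Against the geometry's own level, going from B3LYP-D3(BJ)/def2-SVP to M06-2X/def2-TZVP//B3LYP-D3(BJ)/def2-SVP, in electronic energy in the gas phase, raises the barrier, counted from the separated molecules, by 6.0 kcal/mol. Likewise, going from B3LYP-D3(BJ)/def2-SVP to ωB97X-D/6-311+G(d,p)//B3LYP-D3(BJ)/def2-SVP, in electronic energy in the gas phase, raises the barrier, counted from the separated molecules, by 6.3 kcal/mol.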